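Student: What happens to the barrier of this formaldehyde extrusion when the methyl group on nitrogen is swapped for a hydroxy group?

Tutor: Begin with the drawn structures. The methyl member is `C=[C:9]1C[N:1](C)[CH2:2][O:7]1`, the hydroxy member `C=[C:9]1C[N:1](O)[CH2:2][O:7]1`. Each is a five-membered ring in which N1 is joined to the methylene carbon C2, C2 to O7, and O7 to C9, the ring carbon that bears the exocyclic double bond. In the step `C=[C:9]1C[N:1](C)[CH2:2][O:7]1>>[O:7]=[CH2:2].C=[C:9]1C[N:1]1C` the bond N1-C9 forms, C9-O7 breaks and C2-N1 breaks, while C2-O7 rises to a double bond. Formaldehyde leaves and a three-membered ring remains. The varied group sits directly on N1, an atom that takes on one bond and gives up another.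

A forecaster who saw only the structures reasoned that the methyl group would do nothing special at the saddle point. It reasoned that the oxygen lone pairs next to N1 would push the nitrogen lone pair up in energy, and that this would help the new bond to C9. The forecaster pictured the hydroxy proton lying close to O7, where it could stabilise the departing oxygen. It thought that the oxygen on N1 would also help to carry negative character collecting on nitrogen. The forecaster expected the hydroxy member to have the lower barrier, by a clear margin.

A word on conventions: barriers are counted from the minimum at the reactant end of the path; unless something else is named they are given in electronic energy, in the gas phase, at ωB97M-V/def2-TZVP//B3LYP-D3(BJ)/def2-SVP. As to the order of the two barriers, the blind forecast that the hydroxy member would have the lower barrier does not hold: the barrier in electronic energy above the minimum at the reactant end of the path at ωB97M-V/def2-TZVP//B3LYP-D3(BJ)/def2-SVP in the gas phase for the methyl member, 81.4 kcal/mol, is lower than that for the hydroxy member, 85.8 kcal/mol. Set side by side, the barrier in electronic energy above the minimum at the reactant end of the path at ωB97M-V/def2-TZVP//B3LYP-D3(BJ)/def2-SVP in the gas phase of the hydroxy member lies 4.4 kcal/mol above that of the methyl member. The blind forecast of 3.0 kcal/mol for the gap by which the hydroxy member would lie below the other, both barriers taken in electronic energy above the minimum at the reactant end of the path at ωB97M-V/def2-TZVP//B3LYP-D3(BJ)/def2-SVP in the gas phase, came out 7.4 kcal/mol too large.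

Now the two transition states, where the reacting atoms form a ring of four. For what comes next, by bond order is meant the Wiberg bond order in the IAO basis, by charge the IAO charge, at B3LYP-D3(BJ)/def2-SVP. The group stands on N1. The bonds to ask about are N1-C9 and C2-N1. The calculation finds that at the transition state of the methyl member, C2-N1 is less advanced than N1-C9, and at the transition state of the hydroxy member, N1-C9 is further along than C2-N1. Turning to the bond to oxygen, C9-O7 is further along than C2-N1 at the transition state of the methyl member, and C9-O7 is further along than C2-N1 at the transition state of the hydroxy member. Along the path, the transition state is central in both members. Across the pair, the two members are about the same in the share of its change in bond order that N1-C9 has made, the share of its change in bond order that C9-O7 has made, the share of its change in bond order that C2-N1 has made, the charge on C9, the charge on O7 and the charge on C2, all at the transition state. On the substituted atom itself, the charge on N1 at the transition state of the methyl member, -0.05 e, is more negative than that at the transition state of the hydroxy member, 0.10 e. At the end of the step, the reaction energy in electronic energy between the minima at the two ends of the path at ωB97M-V/def2-TZVP//B3LYP-D3(BJ)/def2-SVP in the gas phase for the hydroxy member, 48.3 kcal/mol, is higher than that for the methyl member, 45.4 kcal/mol. With the geometry's own method the methyl member has an 80.6 kcal/mol barrier in electronic energy above the minimum at the reactant end of the path at B3LYP-D3(BJ)/def2-SVP in the gas phase for the methyl member. The hydroxy member has an 83.9 kcal/mol barrier in electronic energy above the minimum at the reactant end of the path at B3LYP-D3(BJ)/def2-SVP in the gas phase for the hydroxy member.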